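What bonds are new, and what is altered, when the two molecules of this step become one? The reaction as drawn, `Fc1ccccc1[C:2]#[N+:9][CH2-:6].Fc1cc(F)cc([C:3]#[N:7])c1>>Fc1cc(F)cc([C:3]2=[N:7][CH2:6][N:9]=[C:2]2c2ccccc2F)c1`, puts a phenyl ring with one fluorine ortho to the point of attachment on C2, and a phenyl ring with two fluorines, each meta to the point of attachment, on C3. The step drawn here, read from left to right, is a 1,3-dipolar cycloaddition of a nitrile ylide to a cyano group.

One reactant, `[CH2-:6][N+:9]#[C:2]c1ccccc1F`, is the nitrile ylide. Its carbon C2 belongs to a triple bond to N9, and N9 carries a formal positive charge. The methylene end C6 bears two hydrogens and a formal negative charge. The other reactant, `[N:7]#[C:3]c1cc(F)cc(F)c1`, holds the cyano group as the triple bond C3-N7, with C3 on the difluorinated ring and N7 a terminal nitrogen that bears no substituent.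

The product, `Fc1cc(F)cc([C:3]2=[N:7][CH2:6][N:9]=[C:2]2c2ccccc2F)c1`, is one neutral molecule built on a five-membered ring of C2, C3, N7, C6 and N9. Two bonds form. C2-C3 is a new bond between the two carbons that carry the aryl rings, and C6-N7 is a new bond between the methylene carbon and the cyano nitrogen. No drawn bond breaks. The triple bond C3-N7 is drawn as a double bond in the product, and the carbon-nitrogen triple bond of the ylide is drawn double too. The formal charges of the ylide are absent from the product.

For both reaction energies the reactant side's energy is taken off the product side's: a difference between the separate, relaxed molecules of the two sides; the class is one in which two molecules become one; everything here is at B3LYP-D3(BJ)/def2-SVP in the gas phase, the geometries and harmonic frequencies too. For this step the calculation gives a reaction energy of -63.2 kcal/mol in electronic energy and of -58.3 kcal/mol with zero-point energy: its correction is +4.9 kcal/mol. Zero-point energy is what vibrations hold even at absolute zero, and the correction is its change from the reactant side to the product side; one molecule made from two has more vibrations than the two had together. Leaving the class aside and counting all 30,156 computed steps in which two molecules become one, none larger than 28 non-hydrogen atoms, the corrections centre on a median of +4.5 kcal/mol, with four in five between +3.4 kcal/mol and +5.6 kcal/mol; without a class to go by, the rule by the count of molecules gives the estimate: the electronic reaction energy plus 4.5 kcal/mol, with a margin of 1.1 kcal/mol. That count is mostly of cycloadditions, though, and a whole class of any kind can lie outside its margin. Taken by itself, this class has 54 counted steps with a median correction of +5.3 kcal/mol, and +5.0 kcal/mol to +5.9 kcal/mol holds four in five; this step lies under that range. For a further step of the class: add 5.3 kcal/mol to its electronic reaction energy to obtain the one with zero-point energy; margin 0.6 kcal/mol, and at least four in five of the counted corrections lie that near the median; a margin here is on the correction alone, not on the reaction energy's own accuracy. For this step the count of molecules alone leads to -58.7 kcal/mol, the calculation to -58.3 kcal/mol: a gap of 0.4 kcal/mol, inside the count's margin of 1.1 kcal/mol. With the class known, -63.2 kcal/mol plus 5.3 kcal/mol comes to -57.9 kcal/mol, which leaves 0.4 kcal/mol to the computed -58.3 kcal/mol, inside the class's margin of 0.6 kcal/mol; of the two rules neither lands nearer; a step beyond the end of the class's range that lies nearer the median can still lie inside the class's margin, which is that range's longer side.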